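How high is the barrier of this step, and which number counts as the barrier?

Let us take it from the structures, `F[C@H:7]([CH:1]=[CH2:4])[C@H:5](c1ccccc1)[CH:6]=[CH2:8]>>F/[CH:7]=[CH:1]\[CH2:4][CH2:8]/[CH:6]=[CH:5]\c1ccccc1`. The fluorine sits on C7 and the phenyl group on C5, and these two carbons are bonded to each other. Each of them carries a vinyl unit as well: C1 and C4 on C7, C6 and C8 on C5.

As drawn, from left to right, this step is a Cope rearrangement.

C4-C8 forms and C7-C5 breaks. C1-C7 rises to a double bond, C5-C6 rises to a double bond, C4-C1 drops to a single bond and C6-C8 drops to a single bond. At the transition state the reacting atoms form a ring of six atoms, a chair.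

Before any number, ask what the structures lead one to expect. Substituents on the carbons of the breaking bond would lower the barrier below that of the unsubstituted parent. The forecaster reasoned that the phenyl group would stabilise the allylic character developing at the transition state. It expected the two neighbouring substituted carbons to weaken the breaking bond in the reactant. The forecaster thought that the fluorine would add a smaller effect of the same sign.

For the reaction energy, the product should gain conjugation between the phenyl ring and its new double bond. The forecaster judged a fluorine on a double-bond carbon to be mildly favourable. It expected the two cis double bonds to cost some energy. The reaction should still release energy overall.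

Now to your question. One saddle point can be quoted in several kinds of energy, all correct. Unless the sentence names something else, read every energy as electronic energy at ωB97M-V/def2-TZVP on geometries from B3LYP-D3(BJ)/def2-SVP in the gas phase and every barrier as measured from the reactant at its lowest located minimum.

The calculation gives a 38.5 kcal/mol barrier at ωB97M-V/def2-TZVP//B3LYP-D3(BJ)/def2-SVP in the gas phase, in electronic energy, above the reactant at its lowest located minimum. The blind forecast of 28.0 kcal/mol for the barrier in electronic energy above the reactant at its lowest located minimum at ωB97M-V/def2-TZVP//B3LYP-D3(BJ)/def2-SVP in the gas phase came out 10.5 kcal/mol too low.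

One rung on stands a 38.1 kcal/mol barrier at ωB97M-V/def2-TZVP//B3LYP-D3(BJ)/def2-SVP in the gas phase, in electronic energy with zero-point energy, above the reactant at its lowest located minimum. The following rung is a 37.3 kcal/mol barrier at ωB97M-V/def2-TZVP//B3LYP-D3(BJ)/def2-SVP in the gas phase, in enthalpy, above the reactant at its lowest located minimum.

The free energy of activation is the Gibbs free energy of the transition state minus that of the reactant, with enthalpy and entropy both counted. For this saddle point the computed value is a 40.0 kcal/mol barrier at ωB97M-V/def2-TZVP//B3LYP-D3(BJ)/def2-SVP in the gas phase, in free energy (harmonic, 1 atm), above the reactant at its lowest located minimum. A different handling of the soft vibrations yields a 39.2 kcal/mol barrier at ωB97M-V/def2-TZVP//B3LYP-D3(BJ)/def2-SVP in the gas phase, in free energy (low modes after Grimme, 1 atm), above the reactant at its lowest located minimum. The other standard state gives a 40.0 kcal/mol barrier at ωB97M-V/def2-TZVP//B3LYP-D3(BJ)/def2-SVP in the gas phase, in free energy (harmonic, 1 M), above the reactant at its lowest located minimum and a 39.2 kcal/mol barrier at ωB97M-V/def2-TZVP//B3LYP-D3(BJ)/def2-SVP in the gas phase, in free energy (low modes after Grimme, 1 M), above the reactant at its lowest located minimum.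

Last comes the place where the step leads, the product. One figure is a reaction energy of -4.1 kcal/mol at B3LYP-D3(BJ)/def2-SVP in the gas phase, in electronic energy, between the minima at the two ends of the path. Another is a reaction energy of -2.6 kcal/mol at ωB97M-V/def2-TZVP//B3LYP-D3(BJ)/def2-SVP in the gas phase, in electronic energy, between the minima at the two ends of the path. A third is a reaction energy of -2.0 kcal/mol at ωB97M-V/def2-TZVP//B3LYP-D3(BJ)/def2-SVP in the gas phase, in electronic energy, between the reactant and the product, each at its lowest located minimum. The blind forecast of -9.0 kcal/mol for the reaction energy in electronic energy between the reactant and the product, each at its lowest located minimum at ωB97M-V/def2-TZVP//B3LYP-D3(BJ)/def2-SVP in the gas phase came out 7.0 kcal/mol too low.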